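Let us start where the forecaster started, with nothing but the two drawings on the board. The forecaster thought at once of a formyl group that walks from one end of a three-carbon unit to the other. We can read that off the structures ourselves. The reactant is `N/[C:1](O)=[CH:6]/[C:2]([CH:5]=O)=[CH2:3]`. The formyl carbon C5 sits on C2, C2 carries the methylene end C3, and C6 links C2 to C1, the carbon that bears the amino and the hydroxyl group. The product is `N[C@:1](O)([CH:5]=O)[CH:6]=[C:2]=[CH2:3]`. C1-C5 forms and C2-C5 breaks. C1-C6 drops to a single bond, and C2-C6 rises to a double bond, so C6, C2 and C3 end up as an allene.

Now the reasoning toward the numbers. The forecaster argued that such a shift of a carbon group is intrinsically difficult, since the migrating carbon would have to be partly bonded to both ends at once in a bridged arrangement. It reasoned that a formyl migrant should soften this, because its carbonyl could take up electron density from the end that carries the amino and hydroxyl groups. The forecaster concluded that the climb should be easier than for a plain alkyl group. For the geometry, it pictured a bridged arrangement of three centres, and it expected the forming bond to be the shorter of the two. The forecaster judged that the transition state would be central.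

Then we turn to the calculation, geometry before energy. C1, C6, C2 and C5 make up a ring of four atoms at the saddle point, and C3 stands outside it. We begin with the bond that forms, and the optimised structure has C1-C5 at 1.84 Å at the transition state. On this distance, the forecast of 2.05 Å for C1-C5 is 0.21 Å longer than the calculated value. For scale, the finished bond has C1-C5 at 1.54 Å at the product end of the path. Next the bond that breaks, which starts with C2-C5 at 1.48 Å at the reactant end of the path. The saddle point shows C2-C5 at 1.88 Å at the transition state. The forecast of 2.15 Å for C2-C5 is 0.27 Å longer than the calculated value.

How far have the two bonds come? A word on definitions: charges are IAO charges and bond orders are Wiberg bond orders in the IAO basis. We find a bond order of 0.49 for C1-C5 at the transition state and a bond order of 0.47 for C2-C5. Measured as progress, the two forming and breaking bonds have made 55% of their change in bond order on average. Around them the frame has a bond order of 1.27 for C2-C6 and a bond order of 1.11 for C1-C6. As to where the saddle point lies on the path, the blind forecast that the transition state would be central holds: the saddle point is central.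

That leaves the height, and we need a convention for it: unless something else is named, an energy here is an electronic energy at B3LYP-D3(BJ)/def2-SVP in the gas phase, and a barrier is counted from the minimum at the reactant end of the path. Between the two ends we get a reaction energy of 38.7 kcal/mol in electronic energy between the minima at the two ends of the path at B3LYP-D3(BJ)/def2-SVP in the gas phase. With the same structures, one check yields a barrier in electronic energy above the minimum at the reactant end of the path at M06-2X/def2-TZVP//B3LYP-D3(BJ)/def2-SVP in the gas phase that comes to 85.3 kcal/mol. A second check comes out as a barrier in electronic energy above the minimum at the reactant end of the path at ωB97M-V/def2-TZVP//B3LYP-D3(BJ)/def2-SVP in the gas phase that comes to 86.5 kcal/mol. At the level of the geometries themselves the calculation gives a barrier in electronic energy above the minimum at the reactant end of the path at B3LYP-D3(BJ)/def2-SVP in the gas phase that comes to 92.1 kcal/mol. Against that number, the blind forecast of 40.0 kcal/mol for the barrier in electronic energy above the minimum at the reactant end of the path at B3LYP-D3(BJ)/def2-SVP in the gas phase lies 52.1 kcal/mol under the calculated value. This step's reaction energy is better taken from ωB97M-V/def2-TZVP, which on the same geometries gives +30.6 kcal/mol.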